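Look at the two structures with me, `CC(C)=[N+:5]([O-:4])[CH2:3]O` and `CC(C)=NOCO`, and begin where the forecaster began. The forecaster reasoned that this is a shift of the hydroxymethyl carbon from the nitrogen to the neighbouring oxygen. It reasoned that the formal charges of the reactant would be gone in the product.

What can you read off the drawing yourself? In the reactant C3 is bonded to N5, N5 bears a formal positive charge and O4 a formal negative one. In the product C3 is bonded to O4 and no formal charge is drawn. So C3-N5 breaks and C3-O4 forms. N5 and O4 are bonded on both sides, so the three reacting atoms make a ring of three at the saddle point.

What shape did the forecaster give that ring? The forecaster pictured a tight triangle in which the carbon would bridge nitrogen and oxygen. It reasoned that the short nitrogen-oxygen bond should leave the carbon little room, so that both partial bonds should come out alike in length and somewhat stretched beyond ordinary single bonds. The forecaster thought that the release of energy would push the transition state toward the reactant side, but it reasoned that the small ring should force the two partial bonds to be close to symmetric. The forecaster concluded that the transition state should be central.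

And the height? The forecaster argued that the bridging carbon would take on some cationic character. It reasoned that the lone pairs of the hydroxyl oxygen on that carbon could ease this. The forecaster judged that a carbon shift within a ring of three should be costly all the same, because a strong carbon-nitrogen bond would have to break.

Now the calculation, geometry before energy. At the saddle point it gives 2.09 Å for C3-N5 and 2.08 Å for C3-O4 at the transition state. How far has each bond changed there? A word on terms: by bond order is meant the Wiberg bond order in the IAO basis, by charge the IAO charge, at B3LYP-D3(BJ)/def2-SVP on the data set's geometries. The calculation gives C3-N5 with a bond order of 0.28 at the transition state and C3-O4 with a bond order of 0.29. On the share of each: C3-N5 stands at 69% of its change in bond order, and C3-O4 stands at 25% of its change in bond order. Set side by side, C3-N5 is further along than C3-O4 at the transition state. For the pair, on average the two forming and breaking bonds stand at 47% of their change in bond order at the transition state. Where does the charge sit in the triangle? The calculation puts 0.17 e on C3, -0.08 e on N5 and -0.57 e on O4.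

Now you need energies, and a convention comes with them: what follows is electronic energy at B3LYP-D3/TZVP in the gas phase wherever nothing else is named, with each barrier counted from the reactant as the data set optimised it on its own. The energies are the RGD1 data set's own, at B3LYP-D3/TZVP; the set assigned the saddle point to this reaction with a trained classifier and reports no path followed from it at a DFT level; bond orders and charges are ours, at B3LYP-D3(BJ)/def2-SVP on the data set's geometries. The data set lists this step in the opposite direction: the side told here as the reactant is the one that it lists as the product, and the barrier told here is counted from the data set's own energies of the saddle point and of that side.

How high is the saddle point? The calculation gives a 58.3 kcal/mol barrier in electronic energy at B3LYP-D3/TZVP in the gas phase (above the reactant as the data set optimised it on its own). For the balance between the two sides it gives a reaction energy in electronic energy at B3LYP-D3/TZVP in the gas phase (between the molecules of the two sides, each as the data set optimised it on its own) that comes to -8.2 kcal/mol. For the way back it gives a reverse barrier of 66.5 kcal/mol in electronic energy at B3LYP-D3/TZVP in the gas phase (above the product as the data set optimised it on its own).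

That leaves the verdicts, one item at a time. On the breaking bond: the blind forecast of 1.95 Å for C3-N5 at the transition state came out 0.14 Å too short, which counts as a hit. On the forming bond: the forecast of 1.95 Å for C3-O4 came out 0.13 Å too short, which counts as a hit. On the place of the transition state: the blind forecast that the transition state would be central holds: this is a central transition state. On the barrier: the blind forecast of 38.0 kcal/mol for the barrier in electronic energy at B3LYP-D3/TZVP in the gas phase (above the reactant as the data set optimised it on its own) came out 20.3 kcal/mol too low.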